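Which bonds change in `COC(=O)[C:6]1=[C:9](c2ccccc2F)[CH2:5][O:7][C:3](=O)[CH2:8]1>>COC(=O)[C:6]([C:9](c1ccccc1F)=[CH2:5])=[CH2:8].O=[C:3]=[O:7]`, and how high is the barrier of this step? In `COC(=O)[C:6]1=[C:9](c2ccccc2F)[CH2:5][O:7][C:3](=O)[CH2:8]1` the methyl ester group sits on C6 and an ortho-fluorophenyl group on C9, the two alkene carbons of the ring, and each of these carbons has a methylene neighbour: C8 next to C6, C5 next to C9. As drawn, from left to right, this step is a retro-hetero-Diels-Alder loss of carbon dioxide from a 3,6-dihydro-2-pyranone to a diene.

The ring of the dihydropyranone has six atoms, C6, C9, C5, O7, C3 and C8, and the one double bond inside it is C6-C9. C3 is the carbonyl carbon of the lactone: it carries an exocyclic oxygen by a double bond, and single bonds join it to the ring oxygen O7 and to the methylene carbon C8. O7 links C3 to the other methylene carbon, C5. Two bonds of the ring break in this step, C8-C3 and C5-O7, and no bond forms as drawn between atoms not already joined. C3 and O7 leave the ring as one unit and, with the exocyclic oxygen, make up `O=[C:3]=[O:7]`: O7-C3 rises to a double bond. In `[CH2:8]=[C:6]([C:9](=[CH2:5])c1ccccc1F)C(=O)OC` the ring is gone: C8-C6 rises to a double bond, C9-C5 rises to a double bond and C6-C9 drops to a single bond, with C8 and C5 now terminal methylene ends. No hydrogen changes its place: C5 and C8 keep two hydrogens each. No bond of the ester group or of the aryl ring changes.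

Geometries from B3LYP-D3(BJ)/def2-SVP; on them electronic energies in the gas phase, barriers from the reactant at its lowest located minimum. At B3LYP-D3(BJ)/def2-SVP this step's barrier is 45.3 kcal/mol, at B3LYP-D3(BJ)/def2-TZVP 42.0 kcal/mol: a move by -3.3 kcal/mol. For that change the class's median is -2.9 kcal/mol over 476 steps computed alike; eight of ten lie between -3.5 kcal/mol and -2.3 kcal/mol; this step lies inside that span. In eight of ten or more of these steps the class's median, added to the barrier at B3LYP-D3(BJ)/def2-SVP, gave the barrier at B3LYP-D3(BJ)/def2-TZVP to within 0.6 kcal/mol: on a next step of the class computed alike allow for that much. For this step too the sum came within the allowance: 42.4 kcal/mol, 0.4 kcal/mol from its barrier at B3LYP-D3(BJ)/def2-TZVP.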